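In the reaction as drawn, `c1(/[CH:1]=[CH:7]/C(/C(=C/c2ccc(OC)cc2)C)=O)cc(OC)c(OC)c(OC)c1.[cH:5]1[cH:2][cH:6]o[cH:4]1>>[C@H:1]1([C@@H:7](C(/C(=C/c2ccc(OC)cc2)C)=O)[C@H:4]2O[C@@H:6]1[CH:2]=[CH:5]2)c1cc(OC)c(c(c1)OC)OC`, C7 of the substrate carries the carbonyl group, and on the far side of that carbonyl stands a second alkene, bearing a methyl group and a methoxyphenyl ring. C1 carries the trimethoxyphenyl ring. In the furan, C6 and C4 are the ring carbons bonded to oxygen, and each of them bears a hydrogen.

Which bonds change between the two sides? C1-C6 and C7-C4 form. C7-C1, C6-C2 and C5-C4 each drop to a single bond, while C2-C5 turns into a double bond. In the product, the oxygen bridges C6 and C4.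

As drawn, the step is a Diels-Alder reaction. A neural network potential named OrbMol v2 yielded the energies and structures. The potential was trained to match ωB97M-V/def2-TZVPD. Energies and geometries both include a correction from a small network trained on similar steps at the potential's target DFT level.

How long are the forming bonds at the saddle point, and which of them is the shorter? C7-C4 in the transition state, 2.17 Å, is longer than C1-C6, 2.03 Å. The product has C1-C6 measuring 1.56 Å at the product end of the path and a C7-C4 distance of 1.58 Å in the path's last minimum.

The next question concerns the bonding itself. Here Wiberg bond orders and charges were computed with GFN2-xTB. How far have the forming bonds come at the saddle point? They show a bond order of 0.41 for C1-C6 at the saddle point and a bond order of 0.33 for C7-C4. What of the alkene bond in the substrate? The saddle point has a bond order of 1.38 for C7-C1. And the furan ring? Its three carbon-carbon bonds show a bond order of 1.27 for C6-C2, a bond order of 1.56 for C2-C5 and a bond order of 1.30 for C5-C4.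

Which partner supplies charge to the other? The furan has given up electron density at the saddle point, and the substrate has taken up electron density at the transition state.

How high is the barrier? For this step, gas-phase electronic energy is meant, counted from the separated molecules. The step faces a barrier of 19.0 kcal/mol. A single starting conformer underlies the barrier.

Where does the step finish? The two sides are separated by a -9.4 kcal/mol reaction energy between the separate, relaxed molecules of both sides. The carbonyl group on the alkene lies away from the diene (exo), and the other approach is not told here.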